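A: Start at the reactant end of the path, with every bond as drawn in `C[C:5]([CH3:1])=[CH:10][C-:4](C)[N+:3]#[C:9]C1CCC1`. C4 carries the formal negative charge and a methyl group. N3 carries the formal positive charge and stands between C4 and C9, with a triple bond to C9, and C9 bears the cyclobutyl group.

B: And the other side of C4?

A: C4 is joined to C10, and C10 is double-bonded to C5. C5 bears two methyl groups, and C1 is one of them, with H1 among its three hydrogens.

B: Where does the step take that hydrogen?

A: To the nitrile carbon, as the whole reaction shows: `C[C:5]([CH3:1])=[CH:10][C-:4](C)[N+:3]#[C:9]C1CCC1>>C[C:5](=[CH2:1])/[CH:10]=[C:4](C)\[N:3]=[CH:9]\C1CCC1`. As drawn, from left to right, this step is a [1,6] shift of hydrogen from a methyl group, cis to the dipole on the far carbon of the vinyl group, to the nitrile carbon of a C-vinyl nitrile ylide, giving a 2-azatriene.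

B: Count the chain for me.

A: C1, C5, C10, C4, N3, C9: six atoms, with H1 leaving one end and arriving at the other.

B: Which bonds change in the drawing?

A: H1-C1 breaks and H1-C9 forms. C1-C5 rises to a double bond, C5-C10 drops to a single bond and C10-C4 rises to a double bond. The triple bond at C9 is drawn double on the product side, and both formal charges are gone there.

B: Which conventions do we hold to along the path?

A: Unless something else is named, an energy here is an electronic energy at B3LYP-D3(BJ)/def2-SVP in the gas phase and a barrier is counted from the minimum at the reactant end of the path, and the bond orders are of Wiberg's kind, in the IAO basis.

B: What do H1-C9 and H1-C1 look like on the way up to the saddle point?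

A: 25% into the stretch of the path in which the bonds change, the electronic energy at B3LYP-D3(BJ)/def2-SVP in the gas phase stands at 6.4 kcal/mol above the minimum at the reactant end of the path; H1-C9 is 1.91 Å long (bond order 0.09), H1-C1 is 1.12 Å long (0.86).

B: Where does the transition state lie?

A: The transition state lies at 60% of the stretch of the path in which the bonds change.

B: How high does it stand above the reactant end?

A: The calculation finds a barrier of 11.4 kcal/mol in electronic energy above the minimum at the reactant end of the path at B3LYP-D3(BJ)/def2-SVP in the gas phase. Beside it stands a barrier of 14.6 kcal/mol in electronic energy above the minimum at the reactant end of the path at ωB97M-V/def2-TZVP//B3LYP-D3(BJ)/def2-SVP in the gas phase.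

B: How far have the bonds come at that point?

A: Judged by how far the bond changes have come at the transition state, 44% on average (under 40% early, over 60% late), the transition state is central; the per cent of the stretch says where it lies on the way, which is another measure. Along the path the bonds change in one stage.

B: Then the other side of the saddle point: what do H1-C9 and H1-C1 look like there?

A: 74% into the stretch of the path in which the bonds change, the electronic energy at B3LYP-D3(BJ)/def2-SVP in the gas phase stands at 5.4 kcal/mol above the minimum at the reactant end of the path; H1-C9 is 1.17 Å long (bond order 0.73), H1-C1 is 1.61 Å long (0.19). From the point at 74% of that stretch the energy has 24.0 kcal/mol yet to fall to the minimum at the product end of the path. The step has a reaction energy that comes to -18.6 kcal/mol in electronic energy between the minima at the two ends of the path at B3LYP-D3(BJ)/def2-SVP in the gas phase.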